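`c1ccc([C:2]#[N+:1][CH2-:4])cc1.Fc1cc(F)cc([C:3]#[CH:8])c1`

What can I read off this step from the structures alone, atom by atom, before any calculation comes in?

Start at the reacting atoms: a phenyl ring sits on C2, a phenyl ring with two fluorine atoms, both meta to its point of attachment, sits on C3, C4 carries two hydrogens and C8 carries one, in the step `c1ccc([C:2]#[N+:1][CH2-:4])cc1.Fc1cc(F)cc([C:3]#[CH:8])c1>>Fc1cc(F)cc([C:3]2=[CH:8][CH2:4][N:1]=[C:2]2c2ccccc2)c1`. The step drawn here, read from left to right, is a 1,3-dipolar cycloaddition of a nitrile ylide to an alkyne.

The left side holds two separate molecules. One of them, `[CH2-:4][N+:1]#[C:2]c1ccccc1`, is the ylide: a chain of C2, N1 and C4 in which C2 and N1 share a triple bond, N1 bears a formal positive charge and C4, a methylene end, bears a formal negative charge. The other, `[CH:8]#[C:3]c1cc(F)cc(F)c1`, is a terminal alkyne, with C3 and C8 joined by a triple bond. The right side holds one molecule, `Fc1cc(F)cc([C:3]2=[CH:8][CH2:4][N:1]=[C:2]2c2ccccc2)c1`, and it carries no formal charge. Its five-membered ring runs C2, C3, C8, C4, N1 and back to C2.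

Two bonds form. C2-C3 joins the carbon bearing the phenyl ring to the carbon bearing the fluorinated ring, and C4-C8 joins the methylene end to the hydrogen-bearing carbon of the alkyne. None of the bonds drawn on the left breaks. C3-C8 drops from a triple to a double bond. The carbon-nitrogen triple bond of the ylide becomes a double bond in the ring.

Geometries, harmonic frequencies and energies are all computed at B3LYP-D3(BJ)/def2-SVP in the gas phase; the two reaction energies told here are taken between the separate, relaxed molecules of the two sides, as the product side's energy less the reactant side's; in this class two molecules become one. The electronic reaction energy of this step, -91.6 kcal/mol, becomes -86.3 kcal/mol with zero-point energy: the correction amounts to +5.3 kcal/mol. The correction is a change in zero-point energy, the energy that every vibration keeps even at absolute zero: where two molecules join, part of their translation and rotation turns into new vibrations, which add to the product side's zero-point energy. Over all 22,029 computed steps in which two molecules become one, whatever their class, none larger than 28 non-hydrogen atoms, +4.5 kcal/mol is the median correction, and from +3.4 kcal/mol to +5.6 kcal/mol lie four in five; for a step whose class is not counted, that gives: electronic reaction energy plus 4.5 kcal/mol, margin 1.1 kcal/mol. That count is mostly of cycloadditions, though, and a whole class of any kind can lie outside its margin. Counting this class alone, 296 steps give a median correction of +5.7 kcal/mol, four in five between +5.4 kcal/mol and +6.4 kcal/mol; the step told here stands under that range. Knowing the class sharpens the estimate: add 5.7 kcal/mol to the electronic reaction energy of a further step to reach the one with zero-point energy, margin 0.7 kcal/mol (how far that range reaches from its median); such a margin covers the correction alone and says nothing of how accurate either reaction energy is. The coarser rule, worked on this step, gives -87.1 kcal/mol where the calculation has -86.3 kcal/mol: 0.8 kcal/mol apart, inside the coarser rule's margin of 1.1 kcal/mol. The class's rule yields -91.6 kcal/mol plus 5.7 kcal/mol, that is -85.9 kcal/mol, and leaves 0.4 kcal/mol to the computed -86.3 kcal/mol: inside the class's margin of 0.7 kcal/mol; here the class's rule comes nearer; since the class's margin is the longer side of the class's range, a step beyond the end nearer the median can still lie inside that margin.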